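Student: When someone quotes the barrier of this cycloaddition, which number do they mean?

Tutor: Start with the structures. The diene `[CH2:7]=[CH:5][C:1](=[CH2:8])C` carries a methyl group on C1, and its two methylene ends are C7 and C8. In the quinone `O=C1C=CC(=O)[C:6](F)=[CH:2]1` the reacting carbons are C2, which bears a hydrogen, and C6, which bears the fluorine; each of them sits next to a carbonyl group. C7-C2 forms and C8-C6 forms, so a new six-membered carbocycle is fused onto the quinone ring. C5-C1 rises to a double bond, while C7-C5, C1-C8 and C2-C6 drop to single bonds. At the endo transition state the reacting atoms form a ring of six atoms.

From the structures alone, the forecaster reasoned that the two carbonyl groups beside the reacting double bond make it a willing partner for the methyl-bearing diene. It reasoned that fluorine pulls further density away by induction, so the barrier should sit below that of the unsubstituted parent reaction. For the reaction energy the forecaster argued from the trade of two pi bonds for two sigma bonds. It thought the fluorine at the new quaternary carbon and the lost conjugation between the two enone units would trim the release somewhat.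

Now to energies, with one convention: barriers are counted from the separated molecules; unless something else is named they are given in electronic energy, in the gas phase, at ωB97M-V/def2-TZVP//B3LYP-D3(BJ)/def2-SVP. For this saddle point the calculation finds a barrier of 14.8 kcal/mol in electronic energy above the separated molecules at ωB97M-V/def2-TZVP//B3LYP-D3(BJ)/def2-SVP in the gas phase. On that climb, the blind forecast of 15.0 kcal/mol for the barrier in electronic energy above the separated molecules at ωB97M-V/def2-TZVP//B3LYP-D3(BJ)/def2-SVP in the gas phase came out 0.2 kcal/mol too high, which counts as a hit. As for the other side of the step, the blind forecast of -32.0 kcal/mol for the reaction energy in electronic energy between the separate, relaxed molecules of the two sides at ωB97M-V/def2-TZVP//B3LYP-D3(BJ)/def2-SVP in the gas phase came out 15.2 kcal/mol too high.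

Next, walk through the kinds of energy. With vibrations included, going from electronic energy to electronic energy with zero-point energy at B3LYP-D3(BJ)/def2-SVP in the gas phase raises the barrier, counted from the separated molecules, by 1.3 kcal/mol. Then comes the enthalpy: going from electronic energy to enthalpy at B3LYP-D3(BJ)/def2-SVP in the gas phase moves the barrier, counted from the separated molecules, by 0.7 kcal/mol, which counts as about the same. The free energy is a different matter: going from electronic energy to free energy (harmonic, 1 atm) at B3LYP-D3(BJ)/def2-SVP in the gas phase raises the barrier, counted from the separated molecules, by 14.7 kcal/mol. A free energy also needs a standard state, and for dissolved species that is a concentration of one mole per litre in place of a pressure of one atmosphere. With that state and the Grimme treatment, the same saddle point shows a barrier of 28.1 kcal/mol in free energy (low modes after Grimme, 1 M) above the separated molecules at ωB97M-V/def2-TZVP//B3LYP-D3(BJ)/def2-SVP in the gas phase.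

Finally, ask where the count begins. The two molecules can form a complex, and starting there the computed value is a barrier of 18.3 kcal/mol in electronic energy above the complex of the two partners at ωB97M-V/def2-TZVP//B3LYP-D3(BJ)/def2-SVP in the gas phase. At the level of the geometries, counted from the complex of the two partners the barrier in electronic energy at B3LYP-D3(BJ)/def2-SVP in the gas phase is 5.9 kcal/mol higher than counted from the separated molecules. The depth of the complex is no sharp number here: in a double-zeta basis close partners borrow each other's basis functions, and that lowers both the complex and the transition state by a few kcal/mol against the separated molecules.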